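`CC(C)O[C:8](=[CH2:7])[N-:9][N+:2]#[C:1]c1ccccc1>>CC(C)O[C:8]1=[N:9][N:2]=[C:1](c2ccccc2)[CH2:7]1`

`FC(F)[C:8](=[CH2:7])[N-:9][N+:2]#[C:1]c1ccccc1>>FC(F)[C:8]1=[N:9][N:2]=[C:1](c2ccccc2)[CH2:7]1`

One class holds both reactions shown: taken from left to right as drawn, either one is a 1,5-electrocyclisation of an N-vinyl nitrile imine.

One swap separates the two: the isopropoxy member carries an isopropoxy group on C8, and the difluoromethyl member carries a difluoromethyl group on that same carbon. In the isopropoxy member, the atom attached to C8 is the group's oxygen. In the difluoromethyl member, it is the group's own carbon, which bears the two fluorines and one hydrogen.

Left-hand side, both members: an open chain with phenyl on C1, C1 triple-bonded to N2, N2 singly bonded to N9, N9 singly bonded to C8, and C8 double-bonded to C7, a methylene end. N2 is drawn with a positive charge, N9 with a negative one.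

Right-hand side, both members: a neutral five-membered ring of C1, N2, N9, C8 and C7. The new bond is C1-C7, and it closes the ring. No connection between atoms is lost. N9-C8 rises to a double bond. C8-C7 drops to a single bond. C1-N2 is triple on the left-hand side and double on the right-hand side. Both formal charges are gone.

Now the position of the changed group: on both sides it is attached directly to C8, an atom whose bonds change, with N9-C8 and C8-C7 both ending there. On the right-hand side it stands outside the ring, as the substituent on ring atom C8.

The reaction energies compared come from the single level B3LYP-D3(BJ)/def2-SVP, for the gas phase; either member's reaction energy is a difference between the reactant and the product, each at its lowest located minimum: right-hand side less left-hand side; lower means more negative or less positive, and a lower member is named only where the two differ by more than 1.0 kcal/mol; neither kind of energy has structures of its own: structures and harmonic frequencies are those of B3LYP-D3(BJ)/def2-SVP; in the free energies the temperature is 298.15 K and each molecule is an ideal gas at 1 atm.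

In electronic energy, -44.7 kcal/mol is computed as the reaction energy of the isopropoxy member, -38.7 kcal/mol as that of the difluoromethyl member, so that the isopropoxy member lies 6.0 kcal/mol lower.

The isopropoxy member's reaction energy in free energy amounts to -40.7 kcal/mol, the difluoromethyl member's to -35.1 kcal/mol; the isopropoxy member's reaction energy is the lower of the two, by 5.6 kcal/mol.

The difluoromethyl member's reaction energy less the isopropoxy member's equals the energy of an exchange on paper, in which the difluoromethyl member's reaction runs forwards and the isopropoxy member's backwards.

As the kind of energy changes, the isopropoxy member's reaction energy shifts by +4.0 kcal/mol, the difluoromethyl member's by +3.6 kcal/mol; the difference between the two changes by 0.4 kcal/mol, from +6.0 kcal/mol to +5.6 kcal/mol.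

The count for this class covers 86 pairs built from 59 reactions: by size, reaction energies shift by 3.6 kcal/mol in the median and differences change by 0.3 kcal/mol; eight in ten differences change by no more than 0.7 kcal/mol; for the 54 pairs that can be ranked in electronic energy, the ranking in free energy is the same in 49, reversed in none and too close to call in 5; that count includes this pair.

In the case of one more pair from this class, the difference in electronic energy serves as the estimate in free energy, to within 0.7 kcal/mol eight times out of ten; the lower member stays the lower in 49 of 54 pairs that can be ranked; the 0.3 kcal/mol of a difference compares with 3.6 kcal/mol for a reaction energy on its own: at least double; agreement between the two settings is counted; the accuracy of the harmonic treatment is a separate matter.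

This pair: a change of 0.4 kcal/mol in the difference, within the 0.7 kcal/mol that covers eight pairs in ten; the ranking is the same both times: the isopropoxy member lies lower in electronic energy and in free energy.

How often such an estimate holds was counted on some computed cases of the class; for further cases it may hold less often.

On the same geometries the more reliable ωB97M-V/def2-TZVP gives electronic reaction energies of -56.1 kcal/mol for the isopropoxy member and -50.5 kcal/mol for the difluoromethyl member.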